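A: Take the step as drawn: `C[C:5]([CH3:9])=[C:1](C)[N-:3][N+:10]#[C:6]c1ccccc1Cl>>C[C:5](=[CH2:9])/[C:1](C)=[N:3]\[N:10]=[CH:6]\c1ccccc1Cl`. On the left, C6 carries a benzene ring with chlorine on the ring carbon next to the point of attachment, and a triple bond joins C6 to N10, which has the formal plus charge. Next to it, N3 has the formal minus charge and is bonded to C1.

B: What sits on C1?

A: A methyl group, and a double bond to C5, which carries two methyl groups. One of these is C9, and C9 carries H9.

B: Which bonds have to change?

A: The H9-C9 bond breaks and the H9-C6 bond forms. C9-C5 rises to a double bond, C5-C1 drops to a single bond, C1-N3 rises to a double bond, and C6-N10 drops from a triple to a double bond. The right-hand structure has no formal charges. As drawn, from left to right, this step is a [1,6] shift of hydrogen from a methyl group, cis to the dipole on the far carbon of the vinyl group, to the nitrile carbon of an N-vinyl nitrile imine, giving an azine. This shift is one of two rival steps of this nitrile imine, and this calculation does not show it to beat the other, ring closure to a 4H-pyrazole.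

B: Where do the geometries come from?

A: The saddle point and the minima on both sides were optimised at B3LYP-D3(BJ)/def2-SVP. Every other level is a single point on those geometries.

B: How high is the barrier at each level, and how far apart do the values lie?

A: Unless something else is named, barriers are counted from the reactant at its lowest located minimum and given in electronic energy, in the gas phase, at B3LYP-D3(BJ)/def2-SVP. On that footing, the calculation finds a barrier that comes to 24.5 kcal/mol in electronic energy above the reactant at its lowest located minimum at B3LYP-D3(BJ)/def2-SVP in the gas phase.

B: What if only the basis set changes?

A: The single points then give a barrier that comes to 23.2 kcal/mol in electronic energy above the reactant at its lowest located minimum at B3LYP-D3(BJ)/6-31G(d)//B3LYP-D3(BJ)/def2-SVP in the gas phase.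

B: And with another functional and another basis set?

A: That case comes out as a barrier that comes to 24.3 kcal/mol in electronic energy above the reactant at its lowest located minimum at ωB97M-V/def2-TZVP//B3LYP-D3(BJ)/def2-SVP in the gas phase.

B: What about the far end of the path, the azine?

A: The geometry's own level yields a -19.8 kcal/mol reaction energy in electronic energy between the reactant and the product, each at its lowest located minimum at B3LYP-D3(BJ)/def2-SVP in the gas phase. The next single points bring a -22.9 kcal/mol reaction energy in electronic energy between the reactant and the product, each at its lowest located minimum at B3LYP-D3(BJ)/6-31G(d)//B3LYP-D3(BJ)/def2-SVP in the gas phase. The last set brings a -28.4 kcal/mol reaction energy in electronic energy between the reactant and the product, each at its lowest located minimum at ωB97M-V/def2-TZVP//B3LYP-D3(BJ)/def2-SVP in the gas phase.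

B: Now set each barrier against the geometry's own level, in the same order of levels.

A: Going from B3LYP-D3(BJ)/def2-SVP to B3LYP-D3(BJ)/6-31G(d)//B3LYP-D3(BJ)/def2-SVP, in electronic energy in the gas phase, lowers the barrier, counted from the reactant at its lowest located minimum, by 1.3 kcal/mol.

B: And the remaining level?

A: Going from B3LYP-D3(BJ)/def2-SVP to ωB97M-V/def2-TZVP//B3LYP-D3(BJ)/def2-SVP, in electronic energy in the gas phase, moves the barrier, counted from the reactant at its lowest located minimum, by 0.2 kcal/mol: the two values count as about the same.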